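Let us start with what the forecaster could see, and what it could not. It had the two drawn structures, the list of bonds that change, the method and the questions to be answered. It had no energy, no length and no bond order. You are in the same position for a moment, so look at the reactant `N#[C:4][CH2:1][C:2](N)=[O:6]` and the product `N#[C:4][O:6][C:2](N)=[CH2:1]`.

What can you read off the drawings? The cyano carbon C4 sits on the methylene carbon C1, which is joined to the amide carbon C2, and C2 carries the oxygen O6. In the product C4 sits on O6. So C1-C4 breaks and O6-C4 forms. C2-C1 rises to a double bond and C2-O6 drops to a single bond. The reacting atoms C1, C2, O6 and C4 close a ring of four atoms at the transition state.

How did the forecaster reason from there? The forecaster pictured the cyano group crossing from one end to the other while C4 would be partly bonded to both ends at once. It reasoned that the small cyclic arrangement should be costly, and that the special stability of the amide would be given up on the way. The forecaster judged the product to be considerably less stable than the reactant, so it expected the transition state to come late. It thought that the energy cost of the reaction would add to a barrier already expected to be very high. For the geometry, the forecaster argued that the breaking bond should already be long, while the forming bond would be the shorter of the two but still some way from its final value.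

Now the calculation, geometry before energy. At the start you have C1-C4 at 1.46 Å at the reactant end of the path. The saddle point shows 1.48 Å for O6-C4 and 1.93 Å for C1-C4 at the transition state. The new bond ends with O6-C4 at 1.29 Å at the product end of the path.

How far have the bonds changed at the saddle point? A word on definitions is needed here: the charges are IAO charges and the bond orders are of Wiberg's kind, in the IAO basis, at B3LYP-D3(BJ)/def2-SVP. The calculation gives an O6-C4 bond order of 0.78 at the transition state and a C1-C4 bond order of 0.49. On the shape of the path, along the path the bonds change in one stage. As a single figure for the progress, the two forming and breaking bonds have made 61% of their change in bond order on average at the transition state. The two bonds of the backbone show a C2-C1 bond order of 1.22 and a C2-O6 bond order of 1.20.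

And how high is the climb? You need the convention once: the level is M06-2X/def2-TZVP//B3LYP-D3(BJ)/def2-SVP in the gas phase and the energies are given in electronic energy, unless something else is named; a barrier is counted from the minimum at the reactant end of the path. The calculation gives a barrier of 82.7 kcal/mol in electronic energy above the minimum at the reactant end of the path at M06-2X/def2-TZVP//B3LYP-D3(BJ)/def2-SVP in the gas phase. For the whole step it gives a reaction energy of 37.4 kcal/mol in electronic energy between the minima at the two ends of the path at M06-2X/def2-TZVP//B3LYP-D3(BJ)/def2-SVP in the gas phase.

That leaves the guesses, one at a time. On the position of the saddle point, the blind forecast that the transition state would be late holds: this is a late transition state. On the forming bond, the blind forecast of 1.92 Å for O6-C4 at the transition state came out 0.44 Å too long. On the breaking bond, the forecast of 2.10 Å for C1-C4 came out 0.17 Å too long. On the height, the blind forecast of 58.0 kcal/mol for the barrier in electronic energy above the minimum at the reactant end of the path at M06-2X/def2-TZVP//B3LYP-D3(BJ)/def2-SVP in the gas phase came out 24.7 kcal/mol too low.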